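Which bonds are made and which are lost in `C[N:5]=[N+:8]=[N-:1].CC(C)OC[C:7]#[CH:9]>>CC(C)OC[c:7]1[n:1][n:8][n:5](C)[cH:9]1`, and what stands at the reacting atoms?

As drawn, from left to right, this step is a 1,3-dipolar cycloaddition of an azide to an alkyne.

N5-C9 and N1-C7 are the two bonds to be made, and no link between two atoms is lost outright. The left-hand molecule, `C[N:5]=[N+:8]=[N-:1]`, is methyl azide, a chain of three nitrogens, N5, N8 and N1, with the methyl group on N5, the plus charge on N8 and the minus charge on N1. The right-hand molecule, `[CH:9]#[C:7]COC(C)C`, is an isopropyl propargyl ether: C7 and C9 share the triple bond, C9 is the terminal carbon with its hydrogen, and C7 carries the methylene group that leads to the ether oxygen. N5-C9 joins the methylated end of the azide to the terminal alkyne carbon, and N1-C7 joins the unsubstituted end to the inner alkyne carbon. Closing both gives one molecule, the triazole `CC(C)OC[c:7]1[cH:9][n:5](C)[n:8][n:1]1`, with a ring of five atoms and no formal charges. C9-C7, a triple bond in the alkyne, is a ring bond there, and N5-N8 and N8-N1, both drawn double in the azide, are ring bonds too. In this ring C9 stands between the methylated N5 and C7, the carbon with the ether side chain.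

In this class two molecules become one; both reaction energies are differences between the separate, relaxed molecules of the two sides, product side less reactant side; energies, geometries and harmonic frequencies alike come from B3LYP-D3(BJ)/def2-SVP, gas phase; free energies are for ideal gases at 298.15 K, each species at 1 atm. A correction of +17.9 kcal/mol leads from this step's reaction energy of -77.0 kcal/mol in electronic energy to -59.1 kcal/mol in free energy. By itself the entropy term is +14.1 kcal/mol: of two molecules' translation and rotation only one molecule's is left in the product; zero-point energy and thermal enthalpy make up the other +3.8 kcal/mol of the correction. Over all 22,021 computed steps in which two molecules become one, whatever their class, none larger than 28 non-hydrogen atoms, the middle one of the corrections is +18.1 kcal/mol; four in five stay between +16.1 kcal/mol and +19.7 kcal/mol; a step of an unknown class can go by this: add 18.1 kcal/mol to its electronic reaction energy, give or take 2.0 kcal/mol. That count is mostly of cycloadditions, though, and a whole class of any kind can lie outside its margin, often at about 15 kcal/mol. Set apart as this class, 427 counted steps show a median correction of +18.3 kcal/mol, with +16.9 kcal/mol to +19.8 kcal/mol for four in five; this step lies inside that range. To estimate the reaction energy in free energy of a further step of this class, add 18.3 kcal/mol to its electronic reaction energy and allow 1.5 kcal/mol, as far as that range reaches from the median; the two margins come from how far the corrections scatter; the error of the level itself is in neither. Worked on this step, the rule by the count of molecules gives -58.9 kcal/mol; computed: -59.1 kcal/mol; 0.2 kcal/mol apart, inside the count's margin of 2.0 kcal/mol. By the class's median, -77.0 kcal/mol plus 18.3 kcal/mol, the estimate for this step is -58.7 kcal/mol: a gap of 0.4 kcal/mol to the computed -59.1 kcal/mol, inside the class's margin of 1.5 kcal/mol; on this step the rule by the count of molecules is the closer of the two.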